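`C[n:9]1[n:4][n:1][c:3](CC2OCCO2)[n:2]1`

The reactant is built on a five-membered ring of four nitrogen atoms and one carbon. A methyl group sits on N9, which lies between N2 and N4. C3 lies between N1 and N2 and bears a methylene group leading to a dioxolane ring. The step as drawn is `C[n:9]1[n:4][n:1][c:3](CC2OCCO2)[n:2]1>>C[N-:9][N+:2]#[C:3]CC1OCCO1.[N:4]#[N:1]`. As drawn, from left to right, this step is a loss of dinitrogen from a 2,5-disubstituted tetrazole to a nitrile imine. Two bonds break, C3-N1 and N9-N4. The pair N4 and N1 leaves as dinitrogen, while N9, N2 and C3 remain as an open chain. In that chain as drawn, N2 and C3 share a triple bond, N2 carries a positive formal charge and N9 a negative one.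

The forecaster reasoned that both bonds would break in one concerted motion. The forecaster reasoned that the barrier would be governed by the lost stabilisation of the ring and by the cost of forming the dipole ahead of the full gain of the dinitrogen triple bond. The methyl group and the dioxolanylmethyl group should give no lowering relative to a plain alkyl case. The forecaster expected the large gain from dinitrogen to be largely offset by the lost ring stabilisation and by the reactive, charged product. The step should then remain uphill on the electronic surface.

A convention for the energies comes next. What follows is electronic energy at ωB97M-V/def2-TZVP on geometries from B3LYP-D3(BJ)/def2-SVP in the gas phase wherever nothing else is named, with each barrier counted from the reactant at its lowest located minimum. The calculation gives a 49.7 kcal/mol barrier in electronic energy above the reactant at its lowest located minimum at ωB97M-V/def2-TZVP//B3LYP-D3(BJ)/def2-SVP in the gas phase. The blind forecast of 44.0 kcal/mol for the barrier in electronic energy above the reactant at its lowest located minimum at ωB97M-V/def2-TZVP//B3LYP-D3(BJ)/def2-SVP in the gas phase lies 5.7 kcal/mol under the calculated value.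

The bare electronic energy is one of several ways to state this climb. Counting zero-point energy, the saddle point carries a 46.0 kcal/mol barrier in electronic energy with zero-point energy above the reactant at its lowest located minimum at ωB97M-V/def2-TZVP//B3LYP-D3(BJ)/def2-SVP in the gas phase. Going from electronic energy to electronic energy with zero-point energy at B3LYP-D3(BJ)/def2-SVP in the gas phase lowers the barrier, counted from the reactant at its lowest located minimum, by 3.7 kcal/mol. The enthalpy gives a 46.6 kcal/mol barrier in enthalpy above the reactant at its lowest located minimum at ωB97M-V/def2-TZVP//B3LYP-D3(BJ)/def2-SVP in the gas phase. Going from electronic energy to enthalpy at B3LYP-D3(BJ)/def2-SVP in the gas phase lowers the barrier, counted from the reactant at its lowest located minimum, by 3.1 kcal/mol. The free energy of activation is the difference in Gibbs free energy between the transition state and the reactant, the quantity that enters the rate of the step. With harmonic modes it comes to a 45.6 kcal/mol barrier in free energy (harmonic, 1 atm) above the reactant at its lowest located minimum at ωB97M-V/def2-TZVP//B3LYP-D3(BJ)/def2-SVP in the gas phase. Going from electronic energy to free energy (harmonic, 1 atm) at B3LYP-D3(BJ)/def2-SVP in the gas phase lowers the barrier, counted from the reactant at its lowest located minimum, by 4.1 kcal/mol. A change of standard state gives a 45.6 kcal/mol barrier in free energy (harmonic, 1 M) above the reactant at its lowest located minimum at ωB97M-V/def2-TZVP//B3LYP-D3(BJ)/def2-SVP in the gas phase. Treating the low modes after Grimme gives a 45.5 kcal/mol barrier in free energy (low modes after Grimme, 1 atm) above the reactant at its lowest located minimum at ωB97M-V/def2-TZVP//B3LYP-D3(BJ)/def2-SVP in the gas phase. The standard state changed once more gives a 45.5 kcal/mol barrier in free energy (low modes after Grimme, 1 M) above the reactant at its lowest located minimum at ωB97M-V/def2-TZVP//B3LYP-D3(BJ)/def2-SVP in the gas phase.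

The zero of the count is a further choice. A second starting point is the end of the path itself, and there the count comes to a 49.7 kcal/mol barrier in electronic energy above the minimum at the reactant end of the path at ωB97M-V/def2-TZVP//B3LYP-D3(BJ)/def2-SVP in the gas phase.

What remains is where the step leads. The step has a 23.4 kcal/mol reaction energy in electronic energy between the minima at the two ends of the path at ωB97M-V/def2-TZVP//B3LYP-D3(BJ)/def2-SVP in the gas phase. The step also has a 21.6 kcal/mol reaction energy in electronic energy between the minima at the two ends of the path at B3LYP-D3(BJ)/def2-SVP in the gas phase. The calculation adds a 25.6 kcal/mol reaction energy in electronic energy between the separate, relaxed molecules of the two sides at ωB97M-V/def2-TZVP//B3LYP-D3(BJ)/def2-SVP in the gas phase. The blind forecast of 18.0 kcal/mol for the reaction energy in electronic energy between the separate, relaxed molecules of the two sides at ωB97M-V/def2-TZVP//B3LYP-D3(BJ)/def2-SVP in the gas phase lies 7.6 kcal/mol under the calculated value.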